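The ring in which the bonds change, at the saddle point of `CO[C:2](=[CH2:6])[O:3][CH2:9][C:4](c1ccc(F)cc1)=[CH2:8]>>CO[C:2]([CH2:6][CH2:8][C:4](c1ccc(F)cc1)=[CH2:9])=[O:3]`, has six atoms, C6, C2, O3, C9, C4 and C8, and its shape is a boat.

Read the left side of the drawing atom by atom. C2 carries a methoxy group, a double bond to the methylene end C6 and a single bond to O3. O3 is joined to the methylene carbon C9, and C9 is joined to C4. C4 holds the fluorophenyl group and a double bond to the other methylene end, C8. The right side shows C6 and C8 joined, so the C6-C8 bond forms and the O3-C9 bond breaks. The drawing also shows the double bonds shifting: C2-O3 rises to a double bond, C6-C2 drops to a single bond, C4-C8 drops to a single bond, and C9-C4 rises to a double bond. C2 ends up in an ester group, and the fluorophenyl group stays on C4.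

As drawn, from left to right, this step is a Claisen-type [3,3]-sigmatropic rearrangement of an allyl vinyl or allyl aryl ether, sulfide or amine.

For a chemist planning this step, the practical question is the height of the barrier. The saddle point and the minima on both sides were optimised at B3LYP-D3(BJ)/def2-SVP in the gas phase, and every other level here is a single point on those geometries. How high is the barrier at each level? How far does the number differ from one level to the next? And what happens to the reaction energy?

For all that comes, unless the sentence names something else, read every energy as electronic energy at B3LYP-D3(BJ)/def2-SVP in the gas phase and every barrier as measured from the reactant at its lowest located minimum.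

Start with the shifts, one basis set after the other. For the first single point, set against B3LYP-D3(BJ)/def2-SVP, M06-2X/6-31G(d)//B3LYP-D3(BJ)/def2-SVP raises the barrier, counted from the reactant at its lowest located minimum, by 5.9 kcal/mol; both barriers are in electronic energy in the gas phase. For the second single point, set against B3LYP-D3(BJ)/def2-SVP, M06-2X/def2-TZVP//B3LYP-D3(BJ)/def2-SVP raises the barrier, counted from the reactant at its lowest located minimum, by 6.1 kcal/mol; both barriers are in electronic energy in the gas phase.

Now the barriers themselves, the numbers a chemist quotes from a paper, each one tied to its level. In the calculation, the barrier in electronic energy above the reactant at its lowest located minimum in the gas phase, always with the saddle point and the minima on both sides as optimised at B3LYP-D3(BJ)/def2-SVP, comes to 21.8 kcal/mol at B3LYP-D3(BJ)/def2-SVP, 27.7 kcal/mol at M06-2X/6-31G(d) and 27.9 kcal/mol at M06-2X/def2-TZVP.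

That leaves the energy between the two ends of the step, level by level, in the same order. The calculation arrives at a -35.1 kcal/mol reaction energy in electronic energy between the reactant and the product, each at its lowest located minimum at B3LYP-D3(BJ)/def2-SVP in the gas phase. Next stands a -34.6 kcal/mol reaction energy in electronic energy between the reactant and the product, each at its lowest located minimum at M06-2X/6-31G(d)//B3LYP-D3(BJ)/def2-SVP in the gas phase. Then comes a -33.6 kcal/mol reaction energy in electronic energy between the reactant and the product, each at its lowest located minimum at M06-2X/def2-TZVP//B3LYP-D3(BJ)/def2-SVP in the gas phase.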